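`C=[C:9]=[CH:7]/[C:3](C)=[N:5]/C`

One group is changed and nothing else: C7 carries a hydrogen in `C=[C:9]=[CH:7]/[C:3](C)=[N:5]/C` and a methyl group in `C=[C:9]=[C:7](C)/[C:3](C)=[N:5]/C`. Where does that position sit relative to the atoms that react? In both members the nitrogen N5 attacks the middle carbon of the allene, C9, and a ring of four atoms closes, made of C9, N5, C3 and C7. The hydrogen member reads `C=[C:9]=[CH:7]/[C:3](C)=[N:5]/C>>C=[C:9]1[N:5](C)[C:3](C)=[CH:7]1`. C7 is a member of that ring. It takes no part in the new bond N5-C9, but it stands directly beside C9 and it is an end of two bonds that are redrawn. C7-C9 drops to a single bond. C3-C7 rises to a double bond. Across the ring, C3-N5 drops to a single bond. The varied group is therefore attached to a reacting atom, one bond away from the carbon that nitrogen attacks.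

What has to be known before anything is said about the methyl group? How high is the climb to the four-membered transition state in each member? Does the closing bond reach the same length in both? Where along the path does the saddle point lie? Where does each step end?

An energy needs its convention stated, and here barriers are counted from the minimum at the reactant end of the path; unless something else is named they are given in electronic energy, in the gas phase, at ωB97M-V/def2-TZVP//B3LYP-D3(BJ)/def2-SVP. For the climb itself, the calculation gives that going from the hydrogen member to the methyl member lowers the barrier in electronic energy above the minimum at the reactant end of the path at ωB97M-V/def2-TZVP//B3LYP-D3(BJ)/def2-SVP in the gas phase by 1.4 kcal/mol, from 32.0 kcal/mol to 30.6 kcal/mol.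

The next thing to ask about is the transition state. A word on how far a bond has come needs a definition: bond orders are Wiberg bond orders in the IAO basis, at B3LYP-D3(BJ)/def2-SVP. The bond to examine is N5-C9, the only one that is new, with the varied carbon as the neighbour of its carbon end. According to the calculation, the two members are about the same in the N5-C9 distance and the share of its change in bond order that N5-C9 has made, all at the transition state. As for the place of the saddle point on the path, the transition state is central in both members.

That leaves the end of the step, where the products `C=[C:9]1[CH:7]=[C:3](C)[N:5]1C` and `C=[C:9]1[C:7](C)=[C:3](C)[N:5]1C` keep the varied group on the ring double bond C3-C7. For the two end points the calculation gives that the reaction energy in electronic energy between the minima at the two ends of the path at ωB97M-V/def2-TZVP//B3LYP-D3(BJ)/def2-SVP in the gas phase for the hydrogen member, 0.2 kcal/mol, is higher than that for the methyl member, -3.0 kcal/mol.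

One check remains, and it concerns the method used for the geometries. There the calculation gives a barrier of 30.3 kcal/mol in electronic energy above the minimum at the reactant end of the path at B3LYP-D3(BJ)/def2-SVP in the gas phase for the hydrogen member. Its counterpart is a barrier of 28.0 kcal/mol in electronic energy above the minimum at the reactant end of the path at B3LYP-D3(BJ)/def2-SVP in the gas phase for the methyl member.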